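Which bonds have to be made and broken in `COc1cccc([C:8]2=[CH:9][CH2:3]O[CH2:6]2)c1>>COc1cccc(-[c:8]2[cH:9][cH:3]o[cH:6]2)c1.[H][H]`, and how do I read this step from its structures?

As drawn, from left to right, this step is a loss of dihydrogen from a five-membered ring (a 1,4-elimination across the ring).

Start with the three bonds that are drawn as made or broken. H3-C3 breaks, C6-H6 breaks, and H3-H6 forms. So one bond is made and two are broken, and both hydrogens that are lost come from the same ring.

Now look at where those atoms sit in the reactant, `COc1cccc([C:8]2=[CH:9][CH2:3]O[CH2:6]2)c1`. This molecule is a dihydrofuran with an aryl group on it. Walk round its five-membered ring: C8 is double-bonded to C9, C9 is singly bonded to C3, C3 is bonded to the ring oxygen, that oxygen is bonded to C6, and C6 closes the ring by its single bond to C8. C3 and C6 are the two methylene carbons, one on each side of the oxygen. Each carries two hydrogens: C3 has H3 and a second hydrogen that stays, and C6 has H6 and a second hydrogen that stays. C9 carries one hydrogen. C8 carries no hydrogen; its substituent is the aryl group, a benzene ring with a methoxy group meta to the point of attachment.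

The two products are dihydrogen, `[H][H]`, made of H3 and H6, and the furan `COc1cccc(-[c:8]2[cH:9][cH:3]o[cH:6]2)c1`. In the furan, C3-C9 rises to a double bond and C8-C6 rises to a double bond, while C9-C8 drops to a single bond. C3 and C6 now bear one hydrogen each, and the aryl group is attached to C8 of the new furan ring.

In this class one molecule passes through the saddle point; level, geometries and harmonic frequencies: B3LYP-D3(BJ)/def2-SVP; an ideal gas, 298.15 K, 1 atm; barriers count from the reactant at its lowest located minimum. Added here are the changes in zero-point energy and thermal enthalpy and the entropy term, which is minus the temperature times the change in entropy. A correction of -3.7 kcal/mol leads from 51.4 kcal/mol in electronic energy to 47.7 kcal/mol in free energy. Four in five of 159 counted reactions of the class show a correction from -4.8 kcal/mol to -3.7 kcal/mol, median -4.1 kcal/mol; here it lies at the upper end of that range. Taking 4.1 kcal/mol off the electronic barrier of each of these reactions gave the one in free energy to within 0.7 kcal/mol in at least four cases in five: the margin to keep. 51.4 kcal/mol less 4.1 kcal/mol leaves 47.3 kcal/mol; computed: 47.7 kcal/mol; the gap, 0.4 kcal/mol, lies inside the margin.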